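`CO[C:2](=[O:4])[CH-:5][N+:3]#[C:7]c1ccc(C(C)=O)cc1`

In the reactant as drawn, C5 bears one hydrogen and is flanked by N3 and by C2, the carbonyl carbon of a methyl ester, while C7 carries a phenyl ring with an acetyl group in the para position: `CO[C:2](=[O:4])[CH-:5][N+:3]#[C:7]c1ccc(C(C)=O)cc1>>CO[c:2]1[o:4][c:7](-c2ccc(C(C)=O)cc2)[n:3][cH:5]1`. The step drawn here, read from left to right, is a ring closure of a C-acyl nitrile ylide to an oxazole.

The reactant is an open chain with two formal charges, a negative one on C5 and a positive one on N3, the nitrogen triply bonded to C7. O4 is the carbonyl oxygen of the ester, and the methoxy group is the third substituent on C2. Along the chain the atoms run C7, N3, C5, C2, O4, and the two ends of that sequence are the atoms that meet.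

The product is a neutral oxazole, a five-membered ring of three carbons, one oxygen and one nitrogen, with a methoxy group on one ring carbon, an aryl group on another and a hydrogen on the third. The one new bond is C7-O4, and it closes the ring; the drawing shows no bond breaking. O4 now links C2 and C7, and the formal charges on C5 and N3 are gone. In the alternating drawing of the ring, C2-O4 drops to a single bond and C5-C2 rises to a double bond, and C7-N3, triple in the reactant, is the second double bond of the ring. C2, the carbonyl carbon of the reactant, is now a ring carbon bonded to O4, C5 and the methoxy oxygen, and C7 is a ring carbon bonded to O4, N3 and the aryl group.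

Reaction energies are differences between the reactant and the product, each at its lowest located minimum; electronic energies in the gas phase are used throughout; both levels are run on one set of geometries, from B3LYP-D3(BJ)/def2-SVP. For this step the calculation gives a reaction energy of -23.3 kcal/mol at B3LYP-D3(BJ)/def2-SVP and of -20.3 kcal/mol at B3LYP-D3(BJ)/def2-TZVP, a shift of +3.0 kcal/mol. Over 54 counted steps of this class, the shift has a median of +2.3 kcal/mol, eight of ten from +1.6 kcal/mol to +3.0 kcal/mol; this step is among those counted and lies at the upper end of that span. With a further step of this class in hand, add 2.3 kcal/mol to its reaction energy at B3LYP-D3(BJ)/def2-SVP to estimate the one at B3LYP-D3(BJ)/def2-TZVP, with a margin of 0.7 kcal/mol (how far that span reaches from its median); it is the shift's spread that the margin measures: how near either level comes to the true value is another matter. For this step the rule yields -23.3 kcal/mol plus 2.3 kcal/mol, that is -21.0 kcal/mol; the value computed at B3LYP-D3(BJ)/def2-TZVP is -20.3 kcal/mol, 0.7 kcal/mol away, inside the margin; without the median shift the two values lie 3.0 kcal/mol apart. This step's reaction energy is better taken from ωB97M-V/def2-TZVP, which on the same geometries gives -30.7 kcal/mol.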